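How high is the barrier to turning this molecule about its central bond? Let us begin with the drawing.

`c1[cH:4][c:9]2c(cc1)nc([cH:2][c:7]2-[n:1]1[cH:8]cc2cc(c[cH:6][c:3]21)OC)C`

An indole, carrying a methoxy group on its six-membered ring, is joined through its nitrogen N1 to C7 of a quinoline, and the quinoline bears a methyl group on its nitrogen ring. The bond that turns is N1-C7. The step is a rotation around the bond between two aromatic rings, by way of the flat form. Of the four atoms beside the axis, C9 belongs to a fused ring, C2 bears a hydrogen, C3 belongs to a fused ring and C8 bears a hydrogen. The neural network potential OrbMol v2 supplied both energies and geometries.

The forecaster, given only the drawing and the motion, first set aside the ring methyl and the methoxy group as too remote to matter. It reasoned that the peri hydrogen H4 pointed into the bay beside the bond, while H6 reached toward the other ring and H8 was splayed back by the wide exterior angles of the five-membered ring. The requested passage paired H6 with H2 and H8 with H4, which the forecaster judged the easier flat route, as the alternative forced H6 into H4. Even so, it considered both hydrogen–hydrogen contacts severe across a short carbon–nitrogen bond, with the rings forced to bend and splay and conjugation into the electron-poor quinoline repaying only a little. It therefore placed the barrier well above that of a simple phenyl indole and below that of a truly ortho-substituted case. For the start, it pictured the rings pushed far from coplanar by H4 and H6, yet held short of perpendicular by the weak pull of conjugation.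

Now for the calculation. The potential imitates ωB97M-V/def2-TZVPD. Take the geometry first. At the saddle point C3 faces C2 and C8 faces C9. The twist about N1-C7 is about 55° in the form it leaves, 7° in the transition state and about 55° in the form it reaches. For the twist at the start the guess was 68°, about 13° too wide. The dihedral angle C3-N1-C7-C9 measures 174° in the transition state. N1-C7 is 1.41 Å at all three points. On the edge where C3 faces C2, the closest contact at the transition state is H6···H2 at 1.76 Å. At the transition state, where C8 meets C9, H8···H4 is down to 1.70 Å. At the transition state the angle N1-C7-C2 comes to 119°; it is 120° in the form it leaves and 120° in the form it reaches.

Turn next to the energies. Gas-phase electronic energy is meant, measured from the starting minimum. The answer to your question is a saddle point 14.9 kcal/mol above the start. The path began from one initial conformer. On the barrier the forecaster said 11.0 kcal/mol, which is 3.9 kcal/mol too low. The end lies at 0.0 kcal/mol against the start, which counts as level. A second flat form, C3 beside C9, was left out.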